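`Clc1ccc([CH:9]=[N+:1]=[N-:5])cc1.NC(=O)[CH:2]=[CH2:3]`

C9 carries a hydrogen and a chlorophenyl ring, and it is bonded to N1, which is bonded to the end nitrogen N5. On the alkene partner, C2 carries the amide group and C3 is a methylene end. The step as drawn is `Clc1ccc([CH:9]=[N+:1]=[N-:5])cc1.NC(=O)[CH:2]=[CH2:3]>>NC(=O)[C@H:2]1[C@@H:9](c2ccc(Cl)cc2)[N:1]=[N:5][CH2:3]1`.

As drawn, from left to right, this step is a 1,3-dipolar cycloaddition of a diazo compound to an alkene.

Two bonds form, C9-C2 and N5-C3, and the product holds a ring of five atoms. C2-C3 drops to a single bond, and so does C9-N1. In the calculation the transition state is s-trans: the carbonyl oxygen of the amide group lies on the side of its bond to C2 away from the double bond C2-C3.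

From the structures one would expect the amide group to pull electron density out of the alkene and to lower its empty orbital. The forecaster reasoned that the filled orbital of the diazo compound would interact well with it. The chlorophenyl ring should make the diazo compound a slightly softer and less reactive nucleophile. The forecaster argued that joining C9 to C2 would pair the atoms poorly, since the diazo carbon should prefer the alkene terminus. That pairing should add to the barrier. The forecaster reasoned that pi bonds would be traded for new single bonds. The reaction should therefore be exothermic.

How high is the climb? The level is ωB97M-V/def2-TZVP//B3LYP-D3(BJ)/def2-SVP in the gas phase and the energies are given in electronic energy, unless something else is named; a barrier is counted from the separated molecules. The calculation gives a 12.7 kcal/mol barrier in electronic energy above the separated molecules at ωB97M-V/def2-TZVP//B3LYP-D3(BJ)/def2-SVP in the gas phase. The blind forecast of 13.0 kcal/mol for the barrier in electronic energy above the separated molecules at ωB97M-V/def2-TZVP//B3LYP-D3(BJ)/def2-SVP in the gas phase lies 0.3 kcal/mol over the calculated value and counts as a hit.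

The same structures can be passed to other methods. On the geometries optimised at B3LYP-D3(BJ)/def2-SVP, the saddle point's and those of the minima on both sides, the barrier in electronic energy above the separated molecules in the gas phase comes to 8.5 kcal/mol at B3LYP-D3(BJ)/def2-SVP, 11.4 kcal/mol at B3LYP-D3(BJ)/def2-TZVP, 11.6 kcal/mol at M06-2X/6-311+G(d,p), 10.5 kcal/mol at M06-2X/6-31G(d) and 12.7 kcal/mol at ωB97M-V/def2-TZVP. Each figure can also be set beside the one from the method that produced the geometries. Keep the functional and change the basis set, and going from B3LYP-D3(BJ)/def2-SVP to B3LYP-D3(BJ)/def2-TZVP//B3LYP-D3(BJ)/def2-SVP, in electronic energy in the gas phase, raises the barrier, counted from the separated molecules, by 2.9 kcal/mol. With a change of functional, going from B3LYP-D3(BJ)/def2-SVP to M06-2X/6-311+G(d,p)//B3LYP-D3(BJ)/def2-SVP, in electronic energy in the gas phase, raises the barrier, counted from the separated molecules, by 3.1 kcal/mol. With the other basis set of that functional, going from B3LYP-D3(BJ)/def2-SVP to M06-2X/6-31G(d)//B3LYP-D3(BJ)/def2-SVP, in electronic energy in the gas phase, raises the barrier, counted from the separated molecules, by 2.0 kcal/mol.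

Solvent comes last, in four continuum treatments. In the first, going from the gas phase to a conductor-like polarizable continuum model of acetonitrile at B3LYP-D3(BJ)/def2-SVP, in electronic energy, raises the barrier, counted from the separated molecules, by 1.5 kcal/mol. In the second, going from the gas phase to the SMD (solvation model based on density) continuum model of acetonitrile at B3LYP-D3(BJ)/def2-SVP, in electronic energy, moves the barrier, counted from the separated molecules, by 0.9 kcal/mol, which counts as about the same. For the remaining pair, going from the gas phase to a conductor-like polarizable continuum model of toluene at B3LYP-D3(BJ)/def2-SVP, in electronic energy, moves the barrier, counted from the separated molecules, by 0.8 kcal/mol, which counts as about the same, and going from the gas phase to the SMD (solvation model based on density) continuum model of toluene at B3LYP-D3(BJ)/def2-SVP, in electronic energy, moves the barrier, counted from the separated molecules, by 0.8 kcal/mol, which counts as about the same.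

Where does the step lead? The path ends with a -21.1 kcal/mol reaction energy in electronic energy between the minima at the two ends of the path at B3LYP-D3(BJ)/def2-SVP in the gas phase. The calculation also holds a -29.2 kcal/mol reaction energy in electronic energy between the minima at the two ends of the path at ωB97M-V/def2-TZVP//B3LYP-D3(BJ)/def2-SVP in the gas phase. The two sides show a -36.2 kcal/mol reaction energy in electronic energy between the separate, relaxed molecules of the two sides at ωB97M-V/def2-TZVP//B3LYP-D3(BJ)/def2-SVP in the gas phase. The blind forecast of -42.0 kcal/mol for the reaction energy in electronic energy between the separate, relaxed molecules of the two sides at ωB97M-V/def2-TZVP//B3LYP-D3(BJ)/def2-SVP in the gas phase lies 5.8 kcal/mol under the calculated value.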